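How far along its path does the saddle point of this step lie, and does the step go with its class?

The ring of atoms in which the bonds change is the place to begin, and it comes from this reaction as drawn: `CC(=O)[C:5]#[N+:4][N-:6]C.C[N:1]=[CH2:7]>>CC(=O)[C:5]1=[N:4][N:6](C)[CH2:7][N:1]1C`. The step drawn here, read from left to right, is a 1,3-dipolar cycloaddition of a nitrile imine to an imine.

Let us take the two molecules one at a time. One is `C[N-:6][N+:4]#[C:5]C(C)=O`. Read it from the acetyl group: the carbonyl carbon of that group is bonded to C5, and C5 is triple-bonded to N4. N4 carries a formal positive charge and is singly bonded to N6. N6 carries a formal negative charge and bears a methyl group. The three atoms C5, N4 and N6 make up the reacting chain, with the acetyl group on its carbon end and the methyl group on its nitrogen end.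

The other molecule is `[CH2:7]=[N:1]C`. Its reacting part is the double bond between N1 and C7. N1 bears a methyl group, and C7 is a methylene end, with two hydrogens and no other group.

Now, which atoms join? N1 bonds to C5, and C7 bonds to N6. Two bonds form, then: C5-N1 and N6-C7. Each joins one end of the chain to one atom of the double bond. At the saddle point the reacting atoms C5, N4, N6, C7 and N1 form a ring of five atoms.

Look next at what the drawing gives on the right: `CC(=O)[C:5]1=[N:4][N:6](C)[CH2:7][N:1]1C`. This molecule has a five-membered ring, closed by C5-N1 and N6-C7. N1-C7 drops to a single bond. C5-N4, triple in the drawn reactant, stands double in the product. The formal charges on N4 and N6 are gone from the drawing.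

What sits at each new bond? At C5-N1, both atoms carry a group: the acetyl group on C5 and a methyl group on N1. At N6-C7, the nitrogen carries a methyl group, and the carbon carries two hydrogens.

Counted from the complex of the two partners, the energies are electronic, at B3LYP-D3(BJ)/def2-SVP in the gas phase; how far a bond has come is measured by the share made of its change in Wiberg bond order from end to end of the path. This step's barrier is 8.6 kcal/mol and its reaction energy -46.4 kcal/mol. At the saddle point C5-N1 measures 2.12 Å (bond order 0.27) and N6-C7 measures 2.64 Å (bond order 0.10). 18%: so far, on the mean, the two forming bonds have come at the saddle point; over 42 steps of the class, computed alike, the median is 21%, and the middle eight tenths run from 19% to 24%: this step lies at the lower edge of that span, within a point of its end. Of these steps the half with a reaction energy of -52.4 kcal/mol or under has its saddle points at a median of 20%, the other half at 22%: 2 points apart, the more downhill half the less far along, but step by step the tie is weak (a correlation of +0.31 between reaction energy and progress; under +0.50): in this class the two halves do not part clearly; this step is of the less downhill half. Beside two other classes computed alike, from the most downhill on, each with its median reaction energy and the median of how far the bonds have come at its saddle points: this step's own class, 42 steps: -52.4 kcal/mol, 21%; 109 steps of the kind a transfer of two hydrogens from formic acid to an imine, drawn as one step: -19.2 kcal/mol, 49%; 59 steps of the kind a loss of dinitrogen from a diazirine to a carbene: +3.0 kcal/mol, 39%. Eight of ten or more of the steps of this step's class keep within 3 points of its median; allow for as much on a next step of the class. At the more reliable ωB97M-V/def2-TZVP the median reaction energy for the loss of dinitrogen from a diazirine to a carbene would be about -2 kcal/mol in place of +3.0 kcal/mol, so over half of the steps counted for it are downhill, not uphill.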